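The methoxy member: `COC(=O)[N-:4][N+:6](C)=[CH2:7].N#CC[C:2]#[CH:1]>>COC(=O)[N:4]1[N:6](C)[CH2:7][C:2](CC#N)=[CH:1]1`. The trifluoromethyl member: `C[N+:6](=[CH2:7])[N-:4]C(=O)C(F)(F)F.N#CC[C:2]#[CH:1]>>C[N:6]1[CH2:7][C:2](CC#N)=[CH:1][N:4]1C(=O)C(F)(F)F`. The pair shown is made of two reactions of a single class: from left to right as drawn, a 1,3-dipolar cycloaddition of an azomethine imine to an alkyne each time.

One group is swapped between the two: the methoxy member has a methoxy group on the carbonyl carbon, and the trifluoromethyl member has a trifluoromethyl group there. Left-hand side of each: two molecules. One is the azomethine imine, with the acylated N4 drawn with a negative charge and N6 with a positive charge, N6 carrying a methyl group and a double bond to the methylene carbon C7. The other is the alkyne, identical in both members: C1 is its terminal carbon, and C2 carries a cyanomethyl group. Right-hand side of each: one neutral molecule with a five-membered ring. Its ring runs N4, N6, C7, C2, C1 and back to N4. Two bonds are new, C7-C2 and N4-C1. Nothing is gone outright. C7-N6 drops to a single bond, and C2-C1, triple on the left, is double on the right. The charges on N4 and N6 are gone too. On both sides the changed group stands on the carbonyl carbon, and that carbon stands on N4. So the changed group sits on no atom whose bonds change, and next to none: the carbonyl carbon lies between it and N4.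

Neither the kind of energy nor the medium changes: each number is an electronic reaction energy in the gas phase; both reaction energies are defined alike: the difference between the separate, relaxed molecules of the two sides, with the left-hand side subtracted; reaction energies are ranked with their signs, the more negative being the lower, and not ranked at 1.0 kcal/mol or less apart; at neither level is a structure relaxed again: reactants and products stand as optimised at B3LYP-D3(BJ)/def2-SVP. The methoxy member's reaction energy at B3LYP-D3(BJ)/def2-SVP amounts to -71.4 kcal/mol, the trifluoromethyl member's to -62.9 kcal/mol: a difference of 8.5 kcal/mol, and the methoxy member lies lower. At B3LYP-D3(BJ)/def2-TZVP, -62.9 kcal/mol is computed as the reaction energy of the methoxy member, -54.6 kcal/mol as that of the trifluoromethyl member; the methoxy member's reaction energy is the lower of the two, by 8.3 kcal/mol. Subtracting the methoxy member's reaction energy from the trifluoromethyl member's gives the energy of a formal exchange: the trifluoromethyl member's reaction forwards, the methoxy member's backwards. The shifts from B3LYP-D3(BJ)/def2-SVP to B3LYP-D3(BJ)/def2-TZVP are +8.5 kcal/mol (the methoxy member) and +8.3 kcal/mol (the trifluoromethyl member); with its sign, the difference is +8.5 kcal/mol before and +8.3 kcal/mol after the change, 0.2 kcal/mol apart. For 79 pairs from 92 reactions of the class, by size, reaction energies shift by 8.6 kcal/mol in the median and differences change by 0.3 kcal/mol; eight in ten differences change by no more than 0.8 kcal/mol; 55 pairs can be ranked at B3LYP-D3(BJ)/def2-SVP, and at B3LYP-D3(BJ)/def2-TZVP the ranking is unchanged in 54, reversed in none and lost, as too close, in 1; that count includes this pair. For one more pair from the class, the difference at B3LYP-D3(BJ)/def2-SVP is kept as the estimate at B3LYP-D3(BJ)/def2-TZVP, with 0.8 kcal/mol either way covering eight cases out of ten; in 54 of the 55 ranked pairs the lower member stays the same; one reaction energy alone shifts by 8.6 kcal/mol in the median, at least double the 0.3 kcal/mol of a difference; the 0.8 kcal/mol reflects how the differences scatter, not how accurate either level is. This pair's own difference changes by 0.2 kcal/mol between the two settings, within the rule's 0.8 kcal/mol; the methoxy member stays the lower member, at B3LYP-D3(BJ)/def2-SVP and at B3LYP-D3(BJ)/def2-TZVP.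

How often such an estimate holds was counted on some computed cases of the class; for further cases it may hold less often.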